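Question: for the fragmentation `O=[CH:1][CH2:7][C:2]#[C:3][CH2:5]O>>O=[CH2:1].O[CH:5]=[C:3]=[C:2]=[CH2:7]`, describe which bonds change, where the transition state lies on the path, and how high the barrier is.

Start from the reactant as drawn, `O=[CH:1][CH2:7][C:2]#[C:3][CH2:5]O`. C1 is the carbon of an aldehyde group and is joined to the methylene carbon C7. C7 is joined to C2, and C2 and C3 share the triple bond. C3 is joined to C5, which carries a hydroxyl group and the hydrogen H5. The chain thus has an aldehyde at one end and an alcohol at the other, with the alkyne between two saturated carbons.

The products are `O=[CH2:1]` and `O[CH:5]=[C:3]=[C:2]=[CH2:7]`. Reading one side against the other gives the changes. H5 leaves C5 and ends up on C1, so C5-H5 breaks and C1-H5 forms. C7-C1 breaks, which sets the aldehyde carbon free as the small product. In the remaining chain of four carbons, C5-C3 rises to a double bond, C3-C2 drops to a double bond, and C2-C7 rises to a double bond, so that three cumulated double bonds run from C5 to C7, with the hydroxyl group still on C5. The reacting atoms C1, C7, C2, C3, C5 and H5 form a ring of six atoms at the transition state.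

Three things remain open. Do these changes happen in one stage or in several? Where on the path does the transition state lie? How high is the barrier?

Two conventions are needed to follow the path: bond orders are Wiberg bond orders in the IAO basis and charges are IAO charges, and unless something else is named, an energy here is an electronic energy at B3LYP-D3(BJ)/def2-SVP in the gas phase, and a barrier is counted from the minimum at the reactant end of the path.

On the course of the reaction, the calculation finds that along the path the bonds change in one stage. As for the place of the saddle point, the transition state comes at 45% of the stretch of the path in which the bonds change, and judged by how far the bond changes have come, the transition state is central.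

What to look at there is the hydrogen H5 between its two carbons, and the carbon-carbon bond that holds the aldehyde carbon to the chain: at 45% of the stretch of the path in which the bonds change the electronic energy at B3LYP-D3(BJ)/def2-SVP in the gas phase is 73.9 kcal/mol above the minimum at the reactant end of the path, with C1-H5 at 1.36 Å (bond order 0.49), C5-H5 at 1.41 Å (0.43), C7-C1 at 1.99 Å (0.49). For the two bonds that are given up, at the transition state, C5-H5 and C7-C1 are about equally far along.

Next, look beyond the saddle point, on the product side, at where H5 stands and at the distance from C1 to C7: at 76% of the stretch of the path in which the bonds change the electronic energy at B3LYP-D3(BJ)/def2-SVP in the gas phase is 59.5 kcal/mol above the minimum at the reactant end of the path, with C1-H5 at 1.09 Å (bond order 0.86), C5-H5 at 1.82 Å (0.07), C7-C1 at 2.26 Å (0.17).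

That leaves the height. The path itself has a barrier of 73.9 kcal/mol in electronic energy above the minimum at the reactant end of the path at B3LYP-D3(BJ)/def2-SVP in the gas phase. A single-point energy on the same geometries yields a barrier of 84.8 kcal/mol in electronic energy above the minimum at the reactant end of the path at ωB97M-V/def2-TZVP//B3LYP-D3(BJ)/def2-SVP in the gas phase.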